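The question is which bonds change in the step `C[c:7]1[n:3]o[c:6](N)[c:1]1C>>C[C:7]1=[C:1](C)[C@@:6]2(N)O[N:3]12` and what barrier that step carries. In the reactant an amino group sits on C6 and methyl groups sit on C1 and C7, while N3 carries no substituent. A carbon-nitrogen bond forms, an aromatic carbon-carbon bond becomes a double bond, an aromatic carbon-carbon bond becomes a single bond, an aromatic carbon-nitrogen bond becomes a single bond, an aromatic carbon-oxygen bond becomes a single bond and an aromatic nitrogen-oxygen bond becomes a single bond: this pattern the step shares with the other members of its class, steps that start from one molecule, all from two public data sets, all recomputed at one level. Of a structure only the changing bonds, and which of them have an atom in common, decide on membership; 10 non-hydrogen atoms is the largest member's size.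

The reactant is an isoxazole, a five-membered ring of three carbons, one nitrogen and one oxygen, with the nitrogen and the oxygen bonded to each other. Reactant and product are isomers. Drawn with alternating bonds, the ring has one double bond at C7-N3 and another at C6-C1, with C7-C1 single. C6-N3 forms between the two neighbours of the ring oxygen. C6-C1 drops to a single bond, C7-N3 drops to a single bond, and C7-C1 rises to a double bond.

The product is bicyclic: a three-membered ring of one carbon, one oxygen and one nitrogen shares an edge with a four-membered ring of three carbons and one nitrogen. C6 and N3 are the two atoms common to both rings. In the reactant C6 has three neighbours; in the product it has four, the amino nitrogen, the oxygen, N3 and C1, and it is drawn as a stereocentre. N3 now bears the oxygen, C6 and C7. The new double bond joins the two carbons that bear the methyl groups.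

The two barriers told here count from the minimum at the reactant end of the path; in this class one molecule passes through the saddle point; all at B3LYP-D3(BJ)/def2-SVP, geometries and harmonic frequencies too, as an ideal gas at 298.15 K and 1 atm. A Gibbs free energy of activation adds to the electronic barrier the changes in zero-point energy, thermal enthalpy and, times minus the temperature, entropy. This step's barrier goes from 79.3 kcal/mol in electronic energy to 77.5 kcal/mol in free energy: by -1.8 kcal/mol. Four in five of 32 counted steps of the class show a correction from -4.0 kcal/mol to -2.4 kcal/mol, median -3.5 kcal/mol; this step's correction lies over that range. An estimate for a further step of the class: its electronic barrier with 3.5 kcal/mol taken off, give or take 1.1 kcal/mol; at least four counted steps in five bear that out. Tried on this step: 79.3 kcal/mol with 3.5 kcal/mol taken off comes to 75.8 kcal/mol; the calculation gives 77.5 kcal/mol: 1.7 kcal/mol off, outside the margin.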